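`N#Cc1ccc([C:1]([CH2:6][O:2][CH:5]=[CH2:7])=[CH2:8])cc1>>N#Cc1ccc([C:1](=[CH2:6])[CH2:8][CH2:7][CH:5]=[O:2])cc1`

`OC[C:1]([CH2:6][O:2][CH:5]=[CH2:7])=[CH2:8]>>OC[C:1](=[CH2:6])[CH2:8][CH2:7][CH:5]=[O:2]`

The pair shown is made of two reactions of a single class: from left to right as drawn, a Claisen-type [3,3]-sigmatropic rearrangement of an allyl vinyl or allyl aryl ether, sulfide or amine each time.

The single change between the two structures is the group on C1: the 4-cyanophenyl member carries a 4-cyanophenyl group there, the hydroxymethyl member a hydroxymethyl group. On the left-hand side of each reaction stands an open-chain ether: O2 is bonded to C6 and to C5, C5 is double-bonded to C7, and C1 links C6 to a terminal methylene, C8. On the right-hand side stands an open-chain aldehyde, with C5 as its carbonyl carbon and O2 as its oxygen, and C6 is now the terminal methylene on C1. The same bonds change in both reactions. C7-C8 forms and O2-C6 breaks. C5-O2 and C6-C1 each rise to a double bond, and C7-C5 and C1-C8 each drop to a single bond. The changed group sits on C1 on both sides, directly on an atom whose bonds change. In the 4-cyanophenyl member a ring carbon is attached to C1, and the cyano group stands at the opposite ring position. In the hydroxymethyl member a methylene carbon is attached to C1, and the hydroxyl oxygen sits on that carbon.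

Right-hand side less left-hand side, taken between the reactant and the product, each at its lowest located minimum: that is either member's reaction energy; what is compared throughout is the electronic reaction energy at B3LYP-D3(BJ)/def2-SVP; which member has the lower, that is the more negative, reaction energy is said only for differences above 1.0 kcal/mol; the same structures, those optimised in the gas phase, are used in both media.

In the gas phase, -17.5 kcal/mol is computed as the reaction energy of the 4-cyanophenyl member, -20.1 kcal/mol as that of the hydroxymethyl member, so that the hydroxymethyl member lies 2.6 kcal/mol lower.

The 4-cyanophenyl member's reaction energy in a conductor-like polarizable continuum model of acetonitrile amounts to -19.0 kcal/mol, the hydroxymethyl member's to -20.9 kcal/mol: the hydroxymethyl member is lower in reaction energy by 1.9 kcal/mol.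

The difference, the hydroxymethyl member's reaction energy less the 4-cyanophenyl member's, is what a formal exchange would cost or give: the hydroxymethyl member's reaction forwards together with the 4-cyanophenyl member's backwards.

Between the gas phase and the conductor-like model of acetonitrile the shifts in reaction energy are -1.5 kcal/mol for the 4-cyanophenyl member, -0.8 kcal/mol for the hydroxymethyl member; the difference between the two changes by 0.7 kcal/mol, from -2.6 kcal/mol to -1.9 kcal/mol.

For this class the count runs over 1,477 pairs, which draw on 1,515 reactions: the median sizes are 1.1 kcal/mol for the shift of a reaction energy and 0.5 kcal/mol for the change of a difference; in eight pairs out of ten the change stays at 1.1 kcal/mol or less; for the 1,083 pairs that can be ranked in the gas phase, the ranking in the conductor-like model of acetonitrile is the same in 952, reversed in none and too close to call in 131; this pair is part of that count.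

Looking ahead to the next pair of this class, carry the difference in the gas phase over unchanged; eight times out of ten the difference in the conductor-like model of acetonitrile lies within 1.1 kcal/mol of that; the ranking is kept in 952 of 1,083 ranked pairs; one reaction energy alone shifts by 1.1 kcal/mol in the median, at least double the 0.5 kcal/mol of a difference; the 1.1 kcal/mol reflects how the differences scatter, not how accurate the continuum model is.

Carried over unchanged, this pair's difference would be off by 0.7 kcal/mol, within the 1.1 kcal/mol allowed; and the hydroxymethyl member keeps the lower reaction energy from the gas phase to the conductor-like model of acetonitrile.

How often such an estimate holds was counted on some computed cases of the class; for further cases it may hold less often.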